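The ring of `CC(=O)[C:3]1=[CH:6][CH2:4]N(C(C)=O)[CH2:5]1` has five members, and one of them is a nitrogen that carries an acetyl group. C4 and C5 are the two ring carbons bonded to that nitrogen, and each of them bears a hydrogen of interest here: H4 on C4 and H5 on C5. C5 is also bonded to C3, which bears a second acetyl group and is drawn with a double bond to C6. C4 is bonded to C6, and C6 carries a hydrogen and no other group. So the two carbons are not alike as drawn: C5 stands next to the ring carbon with the acetyl group, C4 next to the ring carbon without one.

The step as drawn is `CC(=O)N1[CH2:4][CH:6]=[C:3](C(C)=O)[CH2:5]1>>CC(=O)n1[cH:4][cH:6][c:3](C(C)=O)[cH:5]1.[H][H]`. As drawn, from left to right, this step is a loss of dihydrogen from a five-membered ring (a 1,4-elimination across the ring). The bonds H4-C4 and C5-H5 break, and the new bond H4-H5 forms in the same step. The ring keeps its five members and appears in `CC(=O)c1ccn(C(C)=O)c1`, with both acetyl groups still in their places. The structures leave several matters open, and each is taken up at its own place along the path. The bond orders are of Wiberg's kind, in the IAO basis and the charges are IAO charges. Unless something else is named, an energy here is an electronic energy at B3LYP-D3(BJ)/def2-SVP in the gas phase, and a barrier is counted from the minimum at the reactant end of the path.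

Look at the two hydrogens, H4 and H5, and at the carbons that hold them: at 27% of the stretch of the path in which the bonds change the electronic energy at B3LYP-D3(BJ)/def2-SVP in the gas phase is 54.3 kcal/mol above the minimum at the reactant end of the path, with H4-H5 at 1.25 Å (bond order 0.24), H4-C4 at 1.43 Å (0.62), C5-H5 at 1.39 Å (0.64). Where on the way does the transition state lie? The transition state comes at 37% of the stretch of the path in which the bonds change. How far have the bond changes come at that point? Judged by how far the bond changes have come at the transition state, 46% on average (under 40% early, over 60% late), the transition state is central; the per cent of the stretch says where it lies on the way, which is another measure. How high does the path reach there? For this climb the calculation finds a barrier in electronic energy above the minimum at the reactant end of the path at B3LYP-D3(BJ)/def2-SVP in the gas phase that comes to 57.5 kcal/mol. Beside it stands a barrier in electronic energy above the minimum at the reactant end of the path at ωB97M-V/def2-TZVP//B3LYP-D3(BJ)/def2-SVP in the gas phase that comes to 60.2 kcal/mol.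

Do H4-C4 and C5-H5, with their different neighbours in the ring, change together, or does one of them run ahead? Along the path H4-C4 and C5-H5 change together. And how do these two bonds stand against each other at the transition state itself? At the transition state, H4-C4 and C5-H5 are about equally far along.

Turn then to H4-H5, and to the distances that separate H4 from C4 and H5 from C5: at 100% of the stretch of the path in which the bonds change the electronic energy at B3LYP-D3(BJ)/def2-SVP in the gas phase is 27.5 kcal/mol above the minimum at the reactant end of the path, with H4-H5 at 0.77 Å (bond order 0.93), H4-C4 at 2.13 Å (0.04), C5-H5 at 2.11 Å (0.04). The point at 100% of that stretch is not the path's end: its energy stands 13.7 kcal/mol above the minimum at the product end of the path. Computed for the whole step is a reaction energy in electronic energy between the minima at the two ends of the path at B3LYP-D3(BJ)/def2-SVP in the gas phase that comes to 13.8 kcal/mol.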